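In `C=[C:9]1[C:7](=O)[O:5][C@H:8]1C>>C=[C:9]=[CH:8]C.O=[C:7]=[O:5]`, a carbonyl oxygen sits on C7, a methylene end is double-bonded to C9, and C8 bears a methyl group and one hydrogen. In this step a carbon-carbon bond breaks, a carbon-oxygen bond breaks, a carbon-carbon single bond becomes a double bond and a carbon-oxygen single bond becomes a double bond; the steps of its class, steps that start from one molecule, taken from two public data sets and computed anew, all share this pattern of bonds between the same elements. For the class it counts which bonds change and which of them share an atom, nothing else in the molecule; no member has more than 9 non-hydrogen atoms. The reactant `C=[C:9]1[C:7](=O)[O:5][C@H:8]1C` is a beta-lactone, a four-membered ring in which O5 joins the carbonyl carbon C7 to the stereocentre C8, while C9 links C8 back to C7. C7 therefore carries two oxygen atoms, the carbonyl oxygen and the ring oxygen O5. C9 carries no hydrogen, and its double bond to the methylene end lies outside the ring. The two bonds that break lie on opposite edges of the ring: C7-C9 breaks and C8-O5 breaks. The ring is thereby cut into two fragments, one holding C7 and O5, the other holding C8 and C9. Within the first fragment, C7-O5 rises to a double bond, which gives carbon dioxide, `O=[C:7]=[O:5]`, with two double bonds to oxygen on C7. Within the second, C8-C9 rises to a double bond, which gives the allene `C=[C:9]=[CH:8]C`: C9 now bears two double bonds, and C8, no longer a stereocentre, is a doubly bonded carbon with its methyl group and hydrogen. Barriers from the minimum at the reactant end of the path, in electronic energy, in the gas phase, on geometries optimised at B3LYP-D3(BJ)/def2-SVP. Between B3LYP-D3(BJ)/def2-SVP and ωB97M-V/def2-TZVP this step's barrier moves by +5.1 kcal/mol: from 44.4 kcal/mol to 49.5 kcal/mol. Of its class 99 steps are computed alike: for them that move has a median of +3.8 kcal/mol, and eight of ten lie between +1.7 kcal/mol and +5.4 kcal/mol: this step lies inside that span. What to allow for on a next step of this class computed alike: 2.1 kcal/mol around the barrier at B3LYP-D3(BJ)/def2-SVP with the class's median added, as in eight of ten or more of these steps. Left as it stands, this step's 44.4 kcal/mol at B3LYP-D3(BJ)/def2-SVP lies 5.1 kcal/mol from its barrier at ωB97M-V/def2-TZVP; the sum with the median, 48.2 kcal/mol, is 1.3 kcal/mol off, within the allowance. This step belongs to the 99 steps counted.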